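`C[CH:1]=[O:8].N[C:5](N)=[N:6]O`

Which bonds have to be made and broken between C1, O8, C5 and N6 when these two molecules meet in `C[CH:1]=[O:8].N[C:5](N)=[N:6]O>>C[CH:1]1[O:8][C:5](N)(N)[N:6]1O`?

The steps of one class all share one pattern of changing bonds between the same elements; in this step a carbon-nitrogen bond forms, a carbon-oxygen bond forms, a carbon-nitrogen double bond becomes a single bond and a carbon-oxygen double bond becomes a single bond; the members are steps that start from two molecules, taken from a public data set and computed anew. For the class it counts which bonds change and which of them share an atom, nothing else in the molecules; no member has more than 9 non-hydrogen atoms.

Now the atoms of this step. One molecule is acetaldehyde: its carbonyl carbon C1 carries a methyl group and a hydrogen atom, and its carbonyl oxygen O8 is bonded to C1 alone. The other molecule is hydroxyguanidine: its central carbon C5 carries two amino groups and a double bond to the imine nitrogen N6, and N6 carries a hydroxyl group. Neither molecule has a formal charge on any atom as drawn.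

The new bonds run across the two double bonds. C1-N6 forms between the carbonyl carbon and the imine nitrogen. O8-C5 forms between the carbonyl oxygen and the central carbon. C1-O8 drops to a single bond, and C5-N6 drops to a single bond. Each of the four reacting atoms has a part in two of these four changes.

The product holds a new four-membered ring in which carbon and heteroatom alternate: C1, O8, C5, N6. C1 now bears the methyl group, a hydrogen atom, O8 and N6. C5 now bears two amino groups, O8 and N6. N6 now bears C1, C5 and the hydroxyl group, and O8 now bears C1 and C5.

One level throughout, B3LYP-D3(BJ)/def2-SVP, geometries and harmonic frequencies included; 298.15 K, ideal gases at 1 atm each; in this class two molecules meet at the saddle point; each barrier is taken from the separated molecules. A free energy of activation holds more than the electronic barrier: the changes in zero-point energy and thermal enthalpy, and the entropy change times minus the temperature. This step's barrier: 26.8 kcal/mol in electronic energy, 41.5 kcal/mol in free energy; the correction is +14.7 kcal/mol. By itself the entropy term is +14.0 kcal/mol: two molecules that moved freely are one unit at the saddle point, and that motion is now vibration. 46 of this class's steps give a median correction of +14.1 kcal/mol; their middle four fifths span +12.8 kcal/mol to +15.1 kcal/mol; the step told here lies inside that range. With 14.1 kcal/mol added, the electronic barrier met the barrier in free energy within 1.3 kcal/mol in at least four of five counted steps; the same serves for a further step of the class. Tried on this step: 26.8 kcal/mol and 14.1 kcal/mol add up to 40.9 kcal/mol; the calculation gives 41.5 kcal/mol: 0.6 kcal/mol off, inside the margin.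

How often such an estimate holds was counted on some computed cases of the class; for further cases it may hold less often.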